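`C[C:1](C)(c1cccc(C#N)c1)[C:4](=[O:3])[N-:6][Br:8]`

C1 is a quaternary carbon: it carries two methyl groups and a benzene ring with a cyano group, and its fourth bond goes to the carbonyl carbon C4. C4 also bears O3 and the negatively charged N6, and N6 holds Br8. The step as drawn is `C[C:1](C)(c1cccc(C#N)c1)[C:4](=[O:3])[N-:6][Br:8]>>C[C:1](C)(c1cccc(C#N)c1)[N:6]=[C:4]=[O:3].[Br-:8]`. As drawn, from left to right, this step is a Hofmann rearrangement of an N-haloamide anion to an isocyanate and a halide ion. Reading across the arrow, C1-N6 forms, C1-C4 breaks and N6-Br8 breaks, so C1 moves from C4 to N6 and a bromide ion leaves. C4-N6 rises to a double bond. How high is the saddle point of this step? How does that height vary with the kind of energy quoted, and with the point from which it is counted?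

Unless something else is named, barriers are counted from the reactant at its lowest located minimum and given in electronic energy, in a conductor-like polarizable continuum model of water, at ωB97M-V/def2-TZVP//B3LYP-D3(BJ)/ma-def2-SVP (with p functions on hydrogen); the geometries were optimised in that medium too. The shift of C1 to N6 faces a 21.9 kcal/mol barrier above the reactant at its lowest located minimum, in electronic energy at ωB97M-V/def2-TZVP//B3LYP-D3(BJ)/ma-def2-SVP (with p functions on hydrogen) in a conductor-like polarizable continuum model of water. What does zero-point energy do to that figure? With it included, the step has a 20.0 kcal/mol barrier above the reactant at its lowest located minimum, in electronic energy with zero-point energy at ωB97M-V/def2-TZVP//B3LYP-D3(BJ)/ma-def2-SVP (with p functions on hydrogen) in a conductor-like polarizable continuum model of water. Enthalpy comes next, with a 20.4 kcal/mol barrier above the reactant at its lowest located minimum, in enthalpy at ωB97M-V/def2-TZVP//B3LYP-D3(BJ)/ma-def2-SVP (with p functions on hydrogen) in a conductor-like polarizable continuum model of water. The step then shows an 18.1 kcal/mol barrier above the reactant at its lowest located minimum, in free energy (harmonic, 1 atm) at ωB97M-V/def2-TZVP//B3LYP-D3(BJ)/ma-def2-SVP (with p functions on hydrogen) in a conductor-like polarizable continuum model of water. The treatment of the low modes gives an 18.9 kcal/mol barrier above the reactant at its lowest located minimum, in free energy (low modes after Grimme, 1 atm) at ωB97M-V/def2-TZVP//B3LYP-D3(BJ)/ma-def2-SVP (with p functions on hydrogen) in a conductor-like polarizable continuum model of water. The standard state of a free energy for a dissolved species is the reference pressure or concentration assigned to that species. On the other standard state, the calculation arrives at an 18.1 kcal/mol barrier above the reactant at its lowest located minimum, in free energy (harmonic, 1 M) at ωB97M-V/def2-TZVP//B3LYP-D3(BJ)/ma-def2-SVP (with p functions on hydrogen) in a conductor-like polarizable continuum model of water. The matching figure with the low modes treated is an 18.9 kcal/mol barrier above the reactant at its lowest located minimum, in free energy (low modes after Grimme, 1 M) at ωB97M-V/def2-TZVP//B3LYP-D3(BJ)/ma-def2-SVP (with p functions on hydrogen) in a conductor-like polarizable continuum model of water.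

From where is the barrier counted? Each figure so far starts from the reactant at its lowest located minimum. The path itself has a minimum at its reactant end, a starting point of its own, and the step has a 21.0 kcal/mol barrier above the minimum at the reactant end of the path, in electronic energy at ωB97M-V/def2-TZVP//B3LYP-D3(BJ)/ma-def2-SVP (with p functions on hydrogen) in a conductor-like polarizable continuum model of water.

Where does the step lead? The step has a reaction energy that comes to -46.3 kcal/mol between the minima at the two ends of the path, in electronic energy at B3LYP-D3(BJ)/ma-def2-SVP (with p functions on hydrogen) in a conductor-like polarizable continuum model of water. The step shows a reaction energy that comes to -43.6 kcal/mol between the minima at the two ends of the path, in electronic energy at ωB97M-V/def2-TZVP//B3LYP-D3(BJ)/ma-def2-SVP (with p functions on hydrogen) in a conductor-like polarizable continuum model of water.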